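Two bonds have to be made in `COC(=O)[N+:9](=[O:1])[O-:4].[CH:5]#[CH:3]>>COC(=O)[N:9]1[O:1][CH:5]=[CH:3][O:4]1`, O1-C5 and O4-C3, and no link between two atoms is lost. The other changes are changes of bond order: O1-N9 drops to a single bond and C5-C3 drops to a double bond, while N9-O4 is drawn as a single bond on both sides. Read the left side atom by atom. N9 carries the ester group through its carbonyl carbon, and it also carries two oxygens: O1, joined by a double bond, and O4, joined by a single bond. The formal charges sit on this nitro group: N9 is positive, O4 is negative and O1 bears none. The ester group, with its carbonyl and its methoxy end, has no labelled atom and lies outside the bonds that change. The partner is an alkyne with no substituent: C5 and C3 are joined by a triple bond and each bears one hydrogen. The atoms O1, N9 and O4 make a chain of three with an oxygen at each end, and the alkyne offers a pair of carbons. O1 joins C5 and O4 joins C3, so a ring closes. The right side shows that ring, with five atoms in the sequence N9, O1, C5, C3, O4 and N9 bonded back to O4. The ester group stays on N9, which now has three single bonds and no formal charge. O1 and O4, drawn differently on the left, are drawn alike on the right: each has one single bond to N9 and one to a carbon. C5 and C3 keep their hydrogens, and each now bears an oxygen as well. At the saddle point between the two sides, the reacting atoms form a ring of five atoms. How high is the barrier to that saddle point? No structure was relaxed in a solvent: each number there rests on single points at the gas-phase geometries and is set against the gas phase; energies are electronic, at B3LYP-D3(BJ)/def2-SVP, the barrier counted from the complex of the two partners; 0.5 kcal/mol or less counts as about the same. For these two partners the calculation gives a barrier of 26.0 kcal/mol in the gas phase. Acetonitrile raises the barrier by 0.7 kcal/mol in the conductor-like model and raises it by 1.0 kcal/mol in SMD. Toluene raises the barrier by 0.4 kcal/mol in the conductor-like model and raises it by 0.7 kcal/mol in SMD: the first counts as about the same as in the gas phase. Between the two solvents in the conductor-like model the barrier differs by 0.3 kcal/mol, which counts as about the same. Charges are IAO charges. The labelled atoms are O1, N9 and O4 of the nitro group and the alkyne carbons C5 and C3: O1-C5 and O4-C3 form, O1-N9 drops to a single bond, C5-C3 drops to a double bond, and N9-O4 is drawn single on both sides. Signs aside, the labelled atoms bear 0.38 e less charge at the transition state than at the reactant end of the path. Take 100 steps computed alike whose labelled atoms bear over 0.10 e less charge, signs aside, at the transition state: acetonitrile in the conductor-like model lowers the barrier in 31 of them, leaves it about the same in 36 and raises it in 33; this step is among the 33 with the higher barrier; in SMD acetonitrile raises this step's barrier.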